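Follow the step `C[C:5]1=[C:6](c2ccccc2F)[N:7](C)[C:1](=[O:4])[C:2]1=O>>C[C:5](/[C:6](c1ccccc1F)=[N:7]/C)=[C:2]=O.[C-:1]#[O+:4]` along its path: how high is the barrier, where does the transition state lie, and how far have the two breaking bonds come there?

As drawn, from left to right, this step is a loss of carbon monoxide from a pyrrole-2,3-dione to an imidoylketene.

At the reactant end of the path stands `C[C:5]1=[C:6](c2ccccc2F)[N:7](C)[C:1](=[O:4])[C:2]1=O`, a five-membered ring of N7, C1, C2, C5 and C6. C1 carries O4 as a carbonyl oxygen and C2 carries a carbonyl oxygen of its own, so two carbonyl carbons sit next to each other in the ring. N7 bears a methyl group, C5 bears a methyl group, C6 bears the fluorophenyl group, and C5 and C6 are joined by the double bond of the ring.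

Two ring bonds must break for C1 to leave: N7-C1, which links the ring nitrogen to C1, and C1-C2, which links the two carbonyl carbons. C1 goes off with O4 as `[C-:1]#[O+:4]`, and C1-O4, drawn double in the ring, is drawn triple there. The other atoms stay in one open chain, `C[C:5](/[C:6](c1ccccc1F)=[N:7]/C)=[C:2]=O`. In that chain N7-C6 rises to a double bond, C2-C5 rises to a double bond and C5-C6 drops to a single bond. C2 keeps its oxygen, C6 keeps the fluorophenyl group, and N7 keeps its methyl group. The five-membered ring is gone, while the benzene ring of the fluorophenyl group is drawn alike on both sides.

The energy along the path comes next. Throughout, energies are given in electronic energy at B3LYP-D3(BJ)/def2-SVP in the gas phase, unless something else is named, and a barrier is counted from the minimum at the reactant end of the path. Here, by bond order is meant the Wiberg bond order in the IAO basis, by charge the IAO charge.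

The bonds to look at are N7-C1 and C1-C2: 25% into the stretch of the path in which the bonds change, the electronic energy at B3LYP-D3(BJ)/def2-SVP in the gas phase stands at 31.9 kcal/mol above the minimum at the reactant end of the path; N7-C1 is 1.63 Å long (bond order 0.82), C1-C2 is 1.92 Å long (0.64).

Where does the transition state lie? The transition state comes at 58% of the stretch of the path in which the bonds change.

How high does the energy stand there? The calculation gives a 50.3 kcal/mol barrier in electronic energy above the minimum at the reactant end of the path at B3LYP-D3(BJ)/def2-SVP in the gas phase. Beside it stands a 47.7 kcal/mol barrier in electronic energy above the minimum at the reactant end of the path at ωB97M-V/def2-TZVP//B3LYP-D3(BJ)/def2-SVP in the gas phase.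

How far have the two breaking bonds changed at that point? The two breaking bonds have made 74% of their change in bond order at the transition state, on average: by that measure (under 40% early, over 60% late) it is late; where it lies on the way, in per cent of the stretch, is another measure. The path runs in one stage.

Beyond the transition state, look at C1 and its two bonds, N7-C1 and C1-C2: 75% into the stretch of the path in which the bonds change, the electronic energy at B3LYP-D3(BJ)/def2-SVP in the gas phase stands at 48.9 kcal/mol above the minimum at the reactant end of the path; N7-C1 is 2.28 Å long (bond order 0.19), C1-C2 is 2.52 Å long (0.10).

At 75% of that stretch the path is not yet at its end: the energy there lies 7.5 kcal/mol above the minimum at the product end of the path. For the whole step the calculation finds a reaction energy in electronic energy between the minima at the two ends of the path at B3LYP-D3(BJ)/def2-SVP in the gas phase that comes to 41.4 kcal/mol. This step's reaction energy is better taken from ωB97M-V/def2-TZVP, which on the same geometries gives +32.3 kcal/mol.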